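In `CC(C)C[CH2:2][C:4](=O)[CH:3]=[N+:5]=[N-:1]>>CC(C)C[CH2:2][CH:3]=[C:4]=O.[N:5]#[N:1]`, what has to happen to C2-C3, C2-C4 and C3-N5?

The step drawn here, read from left to right, is a Wolff rearrangement.

Let us take those bonds one at a time. C2-C3 is the one bond that forms, and C2-C4 and C3-N5 are the two that break. Now look at the reactant, `CC(C)C[CH2:2][C:4](=O)[CH:3]=[N+:5]=[N-:1]`, an open chain with no ring in it. C4 is the carbonyl carbon: it carries the oxygen by a double bond and has two carbon neighbours, C2 and C3. C2 is a methylene carbon and the start of a branched alkyl chain; the branch carbon stands two bonds away from C2 and carries two methyl groups. None of the bonds in that chain beyond C2 changes. C3 bears one hydrogen and stands between C4 and the diazo group. In that group C3 is drawn double-bonded to N5, and N5 double-bonded to N1. N5 has a formal positive charge and N1 a formal negative charge, so the molecule as a whole is neutral. C2 and C3 share no bond in the reactant, and each is attached to C4.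

Breaking C3-N5 releases N5 and N1 as `N#N`, where the two atoms are joined by a triple bond. What is new in the other product, the ketene `CC(C)C[CH2:2][CH:3]=[C:4]=O`, is the C2-C3 bond and the double bond between C4 and C3. C3 now bears C2, its hydrogen and C4, and C4 bears C3 and the oxygen.

Gas phase, electronic energies, barriers from the reactant at its lowest located minimum; the geometries come from B3LYP-D3(BJ)/def2-SVP. The barrier of this step: 43.1 kcal/mol at B3LYP-D3(BJ)/def2-SVP; 34.2 kcal/mol at ωB97M-V/def2-TZVP; the move, -8.9 kcal/mol. Over 101 steps of the class, computed alike, that change has a median of -10.2 kcal/mol; its middle eight tenths run from -11.1 kcal/mol to -8.2 kcal/mol: this step lies inside that span. In eight of ten or more of these steps the class's median, added to the barrier at B3LYP-D3(BJ)/def2-SVP, gave the barrier at ωB97M-V/def2-TZVP to within 2.0 kcal/mol: on a next step of the class computed alike allow for that much. For this step too the sum came within the allowance: 32.9 kcal/mol, 1.3 kcal/mol from its barrier at ωB97M-V/def2-TZVP; taken as it is, the barrier at B3LYP-D3(BJ)/def2-SVP misses that at ωB97M-V/def2-TZVP by 8.9 kcal/mol; this step is itself among the 101 steps counted.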